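`CC[C:3]#[N+:6][O-:4].COC(=O)[C:5](Br)=[CH2:2]`

At the transition state the bonds change in a ring of five atoms: C3, N6 and O4 from one molecule, C5 and C2 from the other. The whole reaction is `CC[C:3]#[N+:6][O-:4].COC(=O)[C:5](Br)=[CH2:2]>>CC[C:3]1=[N:6][O:4][CH2:2][C@:5]1(Br)C(=O)OC`.

The three-atom partner is `CC[C:3]#[N+:6][O-:4]`. Its reacting atoms stand in a row, C3, then N6, then O4, with a formal positive charge on N6 and a formal negative charge on O4. C3 carries one substituent, an ethyl group, whose carbons are outside the ring of reacting atoms.

The other partner is `COC(=O)[C:5](Br)=[CH2:2]`. Its two reacting atoms are the carbons of its double bond. C2 is a methylene end with two hydrogens and no other group. C5 carries a bromine atom and a methyl ester group, attached through the ester's carbonyl carbon, and neither group belongs to the ring of reacting atoms.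

Two bonds form, C3-C5 and O4-C2, and these close the ring. In the same step, C3-N6 drops to a double bond and C5-C2 drops to a single bond.

The product is `CC[C:3]1=[N:6][O:4][CH2:2][C@:5]1(Br)C(=O)OC`, and as drawn it carries no formal charges. Going round its ring, the atoms are C3, N6, O4, C2 and C5, so the oxygen and the nitrogen are neighbours. The ethyl group stays on C3, which is now a ring carbon. C2 remains a methylene group, now bonded to the ring oxygen. The bromine atom and the methyl ester group both stay on C5, which has no hydrogen and stands between C3 and C2. With four different groups on it, C5 is a stereocentre, and the product is drawn with one configuration there.

For this reaction's class there is a card, counted over 48 reactions that we computed ourselves; as drawn, each is a 1,3-dipolar cycloaddition of a nitrile oxide to an alkene, and each has a path that joins its two ends; all of them are computed here along the path that bonds the substituted carbon of the alkene to the carbon end of the dipole, pair a nitrile oxide with a 1,1-disubstituted alkene, and vary in the group on the nitrile oxide's carbon and in the group on the acrylate carbon that bears the ester. At ωB97M-V/def2-TZVP//B3LYP-D3(BJ)/def2-SVP in the gas phase, all energies are electronic; a barrier counts from the separated molecules. On the card the middle eight tenths of the barriers run from 9.2 kcal/mol to 14.7 kcal/mol, around a median of 11.9 kcal/mol. Tried on its own members, each left out in turn, the median of the others misses the calculated barrier by 1.8 kcal/mol on the mean; 58% of these estimates lie within two kcal/mol. Made without this reaction, the estimate is 11.9 kcal/mol. Computed for this reaction itself, the barrier is 10.6 kcal/mol. This barrier lies inside the span in which eight of ten of the card's barriers lie. The estimate is 1.3 kcal/mol too high; this miss is about as large as the card's mean error, 1.8 kcal/mol. At the saddle point, for C3-C5 the card's middle eight tenths run from 2.20 Å to 2.29 Å, the card's estimate is 2.24 Å, the calculated length 2.24 Å; for O4-C2 the card's middle eight tenths run from 2.11 Å to 2.25 Å, the card's estimate is 2.20 Å, the calculated length 2.11 Å. By how far its bonds have changed, this is an early transition state.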